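The question is which bonds change in the step `CCc1cccc([C:6]#[N+:7][S-:5])c1.N#C[C:4]#[C:2]C#N>>CCc1cccc(-[c:6]2[n:7][s:5][c:2](C#N)[c:4]2C#N)c1` and how high its barrier is.

Two bonds have to be made, C6-C4 and S5-C2, and no bond has to be broken outright. C6-N7 and C4-C2 are triple bonds as drawn on the left, and on the right each is a bond of the new ring, with its triple character gone.

The partner that brings C6 is a chain of three atoms, C6, N7 and S5, with a formal plus charge on N7 and a formal minus charge on S5. C6 carries a phenyl ring with an ethyl group in the meta position, and this ring and its ethyl group stand outside the bond changes. The other partner is an alkyne, C4 and C2, and each of these two carbons carries a cyano group. The two alkyne carbons bear the same group, so the two possible orientations give one and the same product.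

The answer can now be read off atom by atom. The end carbon C6 takes C4 as a new neighbour, and the end sulfur S5 takes C2. The product is a neutral five-membered ring with a nitrogen next to a sulfur, and no formal charge remains. Going round it from the sulfur, the atoms are S5, N7, C6, C4 and C2, and then S5 again. C6 keeps the ethyl-bearing phenyl ring, and two cyano groups stand on neighbouring ring carbons. No atom leaves and no hydrogen moves: every atom of the two reactants is in the product.

What remains is the height of the barrier at this one saddle point.

No structure was relaxed in a solvent: each number there rests on single points at the gas-phase geometries and is set against the gas phase; energies are electronic, at B3LYP-D3(BJ)/def2-SVP, the barrier counted from the complex of the two partners; 0.5 kcal/mol or less counts as about the same.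

For the step the calculation gives a barrier of 8.8 kcal/mol in the gas phase.

In acetonitrile the conductor-like model lowers the barrier by 0.4 kcal/mol and SMD raises it by 0.2 kcal/mol: both count as about the same as in the gas phase.

In toluene the conductor-like model lowers the barrier by 0.3 kcal/mol and SMD raises it by 0.6 kcal/mol: the first counts as about the same as in the gas phase.

Between the two solvents in the conductor-like model the barrier differs by 0.1 kcal/mol, which counts as about the same.

The cyano groups on C2 and C4 are drawn unchanged on both sides of the arrow.

By charge is meant the IAO charge.

The labelled atoms are C6, N7 and S5 of the three-atom chain and C2 and C4 of the alkyne; at them C6-C4 and S5-C2 form, and C6-N7 and C4-C2 cease to be triple bonds.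

At the transition state the labelled atoms bear 0.26 e more charge, signs aside, than at the reactant end of the path.

In every 100 steps computed alike whose labelled atoms bear over 0.10 e more charge, signs aside, at the transition state, acetonitrile in the conductor-like model lowers the barrier in 62, raises it in 17 and leaves it about the same in 21: this step belongs to the 21 with about the same barrier; in SMD acetonitrile leaves this step's barrier about the same.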